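`C[N+:2](C)([O-:1])[CH2:6]/[CH:8]=[CH:7]/C1CC1>>C[N:2](C)[O:1][C@@H:7](C1CC1)[CH:8]=[CH2:6]`

`C[N+:2](C)([O-:1])[CH2:6]/[CH:8]=[CH:7]/c1ccncc1>>C[N:2](C)[O:1][C@H:7](c1ccncc1)[CH:8]=[CH2:6]`

One class holds both reactions shown: taken from left to right as drawn, either one is a [2,3]-Meisenheimer rearrangement of an allylic amine oxide.

The one change between the two reactions is the group on C7: a cyclopropyl ring in the cyclopropyl member, and in the 4-pyridyl member a 4-pyridyl ring, joined through the ring carbon opposite the ring nitrogen. On the left-hand side of each reaction stands an amine oxide. N2 carries a positive formal charge, two methyl groups, O1 with a negative formal charge, and the methylene carbon C6; C6 is bonded to C8, and a double bond joins C8 to C7. On the right-hand side stands an uncharged hydroxylamine ether. N2 and its two methyl groups are bonded through O1 to C7, which also bears the group, a hydrogen and C8, and C6 is the terminal methylene of a vinyl group. The right-hand side has the new bond C7-O1, and C6-N2 is lost. C7-C8 drops to a single bond, and C8-C6 rises to a double bond. On each side the group is bonded directly to an atom whose bonds change: C7 is one end of the double bond on the left-hand side and the carbon bearing O1 on the right-hand side.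

In the solvent model no structure is relaxed again: reactants and products stand as optimised in the gas phase; neither the kind of energy nor the level changes: each number is an electronic reaction energy at B3LYP-D3(BJ)/def2-SVP; both reaction energies are defined alike: the difference between the reactant and the product, each at its lowest located minimum, with the left-hand side subtracted; which member has the lower, that is the more negative, reaction energy is said only for differences above 1.0 kcal/mol.

In the gas phase the cyclopropyl member shows a reaction energy of -14.2 kcal/mol, the 4-pyridyl member one of -12.8 kcal/mol, so that the cyclopropyl member lies 1.4 kcal/mol lower.

In a conductor-like polarizable continuum model of acetonitrile, -7.6 kcal/mol is computed as the reaction energy of the cyclopropyl member, -5.1 kcal/mol as that of the 4-pyridyl member: the cyclopropyl member is lower in reaction energy by 2.5 kcal/mol.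

Run the 4-pyridyl member's reaction forwards and the cyclopropyl member's backwards, on paper: the energy of that exchange is the 4-pyridyl member's reaction energy less the cyclopropyl member's.

Between the gas phase and the conductor-like model of acetonitrile the shifts in reaction energy are +6.6 kcal/mol for the cyclopropyl member, +7.7 kcal/mol for the 4-pyridyl member; that takes the difference from +1.4 kcal/mol to +2.5 kcal/mol: a change of 1.1 kcal/mol.

Within the class (128 counted pairs from 81 reactions), one reaction energy shifts by 6.6 kcal/mol and a pair's difference by 0.8 kcal/mol (median sizes); in eight pairs out of ten the difference changes by 1.3 kcal/mol at most; of 81 pairs with a lower member in the gas phase, that member is still the lower in the conductor-like model of acetonitrile in 72, the other one in none, and the call is too close in 9; this pair was itself counted for the class.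

Given a further pair from this class, no correction is applied: the difference in the gas phase is taken over in the conductor-like model of acetonitrile, and eight times out of ten that misses by 1.3 kcal/mol or less; the ranking is kept in 72 of 81 ranked pairs; single reaction energies are shifted at least twice as much, 6.6 kcal/mol against 0.8 kcal/mol in the median; what is measured is the change of medium, not the error of the continuum model.

In this pair the difference changes by 1.1 kcal/mol, within the rule's 1.3 kcal/mol; the ranking is the same both times: the cyclopropyl member lies lower in the gas phase and in the conductor-like model of acetonitrile.

How often such an estimate holds was counted on some computed cases of the class; for further cases it may hold less often.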